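One look at `CC1[NH:7][CH:6]1[OH:4].C[CH:1]=[CH2:8]>>CC([NH:7][CH:1](C)[CH3:8])[CH:6]=[O:4]` and the forecaster thought of a single cyclic shift of the ene type. Partner A is `CC1[NH:7][CH:6]1[OH:4]`, which bears O4, C6, N7 and H4, and partner B is `[CH2:8]=[CH:1]C`, which bears C1 and C8.

Partner A carries a three-membered ring of N7, C6 and a carbon bearing a methyl group, with the hydroxyl group on C6. Partner B has its double bond between C1 and C8, with a methyl group on C1. Reading across the arrow, C1-N7 and C8-H4 are new bonds, while O4-H4 and N7-C6 break. C6-O4 rises to a double bond, and C1-C8 drops to a single bond. The reacting atoms O4, C6, N7, C1, C8 and H4 form a ring of six atoms at the transition state.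

The forecaster argued that opening the ring and building a carbonyl group should make the step release energy. It reasoned that an alkene with no polarizing group should still resist reaction, and it assumed that this resistance would decide the height of the barrier. The forecaster concluded that the transition state should be central, with a neutral alkene to reorganize on a step that runs downhill. It expected H4 to be shared between O4 and C8, and it expected both C8-H4 and N7-C6 to be stretched at that point.

Energies come in now. Unless something else is named, an energy here is an electronic energy at ωB97M-V/def2-TZVP on geometries from B3LYP-D3(BJ)/def2-SVP in the gas phase, and a barrier is counted from the separated molecules. The first thing to price is the bending of each molecule into the shape it has at the top of the climb. The electronic distortion energy of partner B at B3LYP-D3(BJ)/def2-SVP in the gas phase, 13.1 kcal/mol, is smaller than that of partner A, 69.3 kcal/mol. Once the two bent molecules meet, the calculation finds an electronic interaction energy of -45.4 kcal/mol between the two distorted partners at the transition state at B3LYP-D3(BJ)/def2-SVP in the gas phase. The 69.3 kcal/mol of electronic energy to distort partner A, the 13.1 kcal/mol of electronic energy to distort partner B and the electronic interaction energy of -45.4 kcal/mol between them add up to the barrier of 37.0 kcal/mol in electronic energy above the separated molecules at B3LYP-D3(BJ)/def2-SVP in the gas phase. The main figure for the step is a barrier of 47.4 kcal/mol in electronic energy above the separated molecules at ωB97M-V/def2-TZVP//B3LYP-D3(BJ)/def2-SVP in the gas phase. The blind forecast of 33.0 kcal/mol for the barrier in electronic energy above the separated molecules at ωB97M-V/def2-TZVP//B3LYP-D3(BJ)/def2-SVP in the gas phase came out 14.4 kcal/mol too low.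

What about the orbitals of the two molecules? The gap from the HOMO of partner A to the LUMO of partner B at B3LYP-D3(BJ)/def2-SVP, 6.9 eV, is smaller than the gap from the HOMO of partner B to the LUMO of partner A at B3LYP-D3(BJ)/def2-SVP, 8.3 eV. Charges are IAO charges and bond orders are Wiberg bond orders in the IAO basis, at B3LYP-D3(BJ)/def2-SVP. On charge flow between the molecules, partner A has taken up 0.11 e of charge at the transition state, and partner B has given up 0.11 e of charge at the transition state. On the alkene, C1 carries -0.10 e on C1 at the reactant end of the path and then 0.04 e on C1 at the transition state. Its neighbour C8 carries -0.32 e on C8 at the reactant end of the path and then -0.43 e on C8 at the transition state.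

Now for the geometry of the saddle point, beginning with the carbon that takes up the hydrogen. The optimised structure has C8-H4 at 1.27 Å, against C8-H4 at 1.10 Å at the product end of the path. The blind forecast of 1.45 Å for C8-H4 at the transition state came out 0.18 Å too long.

The ring bond is the one to check now. It runs from N7-C6 at 1.47 Å at the reactant end of the path to N7-C6 at 1.92 Å at the transition state. The forecast of 1.95 Å for N7-C6 came out 0.03 Å too long, which counts as a hit.

The hydroxyl group has stretched as well, from O4-H4 at 0.97 Å at the reactant end of the path to O4-H4 at 1.35 Å at the transition state. The new link from nitrogen to the alkene shows C1-N7 at 2.40 Å, against C1-N7 at 1.47 Å at the product end of the path.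

Bond orders tell how far each change has gone. The two bonds that change order show C6-O4 with a bond order of 1.43 at the transition state and C1-C8 with a bond order of 1.37. For the hydrogen, O4-H4 stands at 61% of its change in bond order, and C8-H4 stands at 55% of its change in bond order. For the heavy atoms, N7-C6 stands at 50% of its change in bond order, and C1-N7 stands at 29% of its change in bond order. On average the four forming and breaking bonds stand at 49% of their change in bond order, and the step has a synchronicity of 0.87 at the transition state. The blind forecast that the transition state would be central holds: the transition state is central.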